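At the reactant end of the path, before any bond has started to change, the silicon sits on nitrogen, and the whole change as drawn is `CC(C)[N:3]([CH:1]=[O:4])[Si:7](C)(C)C>>CC(C)/[N:3]=[CH:1]/[O:4][Si:7](C)(C)C`.

As drawn, from left to right, this step is a 1,3-shift of a silyl group from nitrogen to oxygen.

What is the starting molecule? It is a neutral formamide, with a formal charge on none of its atoms. Its nitrogen, N3, carries three groups: the formyl carbon C1, an isopropyl group and a trimethylsilyl group, attached through Si7. No hydrogen stands on N3. The carbon C1 carries one hydrogen and a double bond to the oxygen O4, and O4 has C1 as its sole neighbour.

What stands at the other end? The product is an isomer of the reactant, a silyl imidate. Here N3 has two neighbours, the isopropyl carbon and C1, and its bond to C1 is drawn double. The carbon C1 has its hydrogen and a single bond to O4, and O4 now carries the trimethylsilyl group.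

Which bonds form and which break? One of each: Si7-O4 forms and Si7-N3 breaks. Silicon is the one atom that changes partners.

Which bonds change their order between these two? The two bonds at C1 do. N3-C1 rises to a double bond, and C1-O4 drops to a single bond.

What stays in place at the reacting atoms? The isopropyl group, a carbon with one hydrogen and two methyl groups, stays on N3. The hydrogen stays on C1. Si7 carries its three methyl groups at both ends of the step, and its fourth bond goes to N3 in the reactant and to O4 in the product. The carbon C1 is bonded to N3 and to O4 in both structures, so Si7 passes from one neighbour of C1 to the other.

Where along the path does the saddle point of this step lie, and where does it stand among the steps of its class?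

At B3LYP-D3(BJ)/def2-SVP in the gas phase: electronic energies, counted from the minimum at the reactant end of the path; a bond's progress is the share made of its change in Wiberg bond order between the path's two ends. The barrier comes to 19.3 kcal/mol, the reaction energy to +1.6 kcal/mol. The saddle point has Si7-O4 at 2.00 Å (bond order 0.40) and Si7-N3 at 2.10 Å (bond order 0.43). On the mean the two forming and breaking bonds have come 50% of their way at the saddle point; the 120 steps of its class computed alike show a median of 51%, eight of ten between 48% and 55%: this step lies inside that span. Halved at the median of their reaction energies, +4.6 kcal/mol, these steps show a median of 49% at the saddle points of the less uphill half and of 52% in the other half: 3 points apart, the less uphill half the less far along, but step by step the tie is weak (a correlation of +0.49 between reaction energy and progress; under +0.50): in this class the two halves do not part clearly; this step is of the less uphill half. Three classes computed alike, in the order of their median reaction energies, each with that median and with the median of how far the bonds have come at its saddle points: a 1,3-dipolar cycloaddition of an azimine to an alkyne, 383 steps: -50.3 kcal/mol, 30%; a ring closure of an N-acyl nitrile imine to a 1,3,4-oxadiazole, 97 steps: -31.8 kcal/mol, 16%; this step's class, 120 steps: +4.6 kcal/mol, 51%. Eight of ten or more of the steps of this step's class keep within 4 points of its median; allow for as much on a next step of the class. At the more reliable ωB97M-V/def2-TZVP the median reaction energy for the ring closure of an N-acyl nitrile imine to a 1,3,4-oxadiazole would be about -41 kcal/mol in place of -31.8 kcal/mol.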